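A student asks: what happens at the reacting atoms of this step, and what margin do I keep on its barrier for a further step of the same class?

Let us start with the groups on the reacting atoms, as drawn: `C[N+:2](=[CH2:5])[N-:7]C(=O)C(F)(F)F.CCOC(=O)[C:9]#[CH:6]>>CCOC(=O)[C:9]1=[CH:6][CH2:5][N:2](C)[N:7]1C(=O)C(F)(F)F`.

The step drawn here, read from left to right, is a 1,3-dipolar cycloaddition of an azomethine imine to an alkyne.

Take the azomethine imine. Its nitrogen N2 carries a methyl group and a formal positive charge, and it is double-bonded to C5, a methylene end with two hydrogens. N2 is also single-bonded to N7, which carries a formal negative charge and an acyl group: a carbonyl carbon bearing a trifluoromethyl group. The alkyne has two different ends. C6, the terminal carbon, carries one hydrogen, and C9 carries the ethyl ester group through the ester's carbonyl carbon.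

Two bonds form, each between one end of the azomethine imine and one end of the alkyne. C5-C6 joins the methylene end to the terminal alkyne carbon, and N7-C9 joins the acylated nitrogen to the carbon with the ester group. C5-N2 drops to a single bond. C6-C9, a triple bond in the alkyne, is a double bond in the product. The ring of the product has five atoms, and N2 and N7 carry no formal charge in it.

The geometries are those optimised in the gas phase, and a solvent model enters by single-point energies on them; as its zero a barrier has the separated molecules; all barriers rest on electronic energies from B3LYP-D3(BJ)/def2-SVP.

For this step a barrier of 4.1 kcal/mol in a conductor-like polarizable continuum model of acetonitrile stands beside one of 2.8 kcal/mol in the SMD (solvation model based on density) continuum model of acetonitrile: a change of -1.3 kcal/mol.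

With 207 steps of this class counted, the shifts centre on a median of -0.7 kcal/mol, with eight of ten inside -1.3 kcal/mol to -0.3 kcal/mol; this step is one of the counted; it lies at the lower edge of that span.

For a further step that belongs to this class, the barrier in the SMD model of acetonitrile is estimated as the one in the conductor-like model of acetonitrile less 0.7 kcal/mol; the margin on that is 0.6 kcal/mol, the span's greatest distance from the median; the margin takes up the spread of the shift: how near a continuum model comes to a real solvent is another matter; more than half of the median shift is margin here (0.6 kcal/mol of 0.7 kcal/mol): the direction carries to a further step, the size much less so.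

Worked through for this step, 4.1 kcal/mol less 0.7 kcal/mol equals 3.4 kcal/mol, and the calculation in the SMD model of acetonitrile has 2.8 kcal/mol; the gap, 0.6 kcal/mol, lies inside the margin; the barrier in the conductor-like model of acetonitrile, left as it is, lies 1.3 kcal/mol from the value computed in the SMD model of acetonitrile. For steps of this kind the more reliable ωB97M-V/def2-TZVP puts the gas-phase barrier about 5 kcal/mol higher than B3LYP-D3(BJ)/def2-SVP does.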